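`C[B:2](C)[C@H:1]1[CH:5]=[CH:9][CH:6]=[C:7]1c1ccc(Br)cc1`

B2-C7 forms and B2-C1 breaks in the reaction as drawn: `C[B:2](C)[C@H:1]1[CH:5]=[CH:9][CH:6]=[C:7]1c1ccc(Br)cc1>>C[B:2](C)[C@@:7]1(c2ccc(Br)cc2)[CH:1]=[CH:5][CH:9]=[CH:6]1`. The step drawn here, read from left to right, is a [1,5]-sigmatropic shift of a boryl group around a cyclopentadiene ring.

What is the reactant? Its ring holds five carbons: C1, C5, C9, C6 and C7. C1 is the one saturated carbon of the ring. It bears a hydrogen and the dimethylboryl group, whose boron, B2, carries two methyl groups and has C1 as its third partner. With the hydrogen, the boron and the ring neighbours C5 and C7, C1 has four different partners, and it is drawn as a stereocentre. Where are the double bonds of the ring? One lies between C5 and C9, the other between C6 and C7. What sits on C7? A para-bromophenyl group, and C7 bears no hydrogen, while C5, C9 and C6 bear one hydrogen each.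

Now take the boron's destination. You see that C7, the ring neighbour of C1, is the carbon that receives B2, and it is the carbon with the aryl group. How do the ring bonds answer that change? C1-C5 rises to a double bond, and C6-C9 rises to a double bond. C7-C6 drops to a single bond, and C9-C5 drops to a single bond. What is new in the product? C7 is now the saturated ring carbon, bearing both the dimethylboryl group and the para-bromophenyl group, and C1 keeps its hydrogen as a member of a double bond.

The geometries come from B3LYP-D3(BJ)/def2-SVP; the barriers, electronic energies in the gas phase, count from the reactant at its lowest located minimum. This step's barrier reads 7.5 kcal/mol at M06-2X/def2-TZVP and 7.5 kcal/mol at ωB97M-V/def2-TZVP, a move by 0.0 kcal/mol. Among the 44 steps of its class computed alike the median move is +0.6 kcal/mol; between 0.0 kcal/mol and +0.9 kcal/mol lie eight of ten: this step lies at the lower edge of that span. What to allow for on a next step of this class computed alike: 0.6 kcal/mol around the barrier at M06-2X/def2-TZVP with the class's median added, as in eight of ten or more of these steps. This step's own sum, 8.1 kcal/mol, misses its barrier at ωB97M-V/def2-TZVP by 0.6 kcal/mol: within the allowance; with nothing added the two barriers lie 0.0 kcal/mol apart; this step is one of the 44 steps counted.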